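The forecaster thought of the alkyne at once on seeing the step `C[CH:4]=[N+:6]=[N-:9].CC(C)(C)[C:3]#[C:8]C>>CC(C)(C)[C:3]1=[C:8](C)[C@@H:4](C)[N:6]=[N:9]1`. The step drawn here, read from left to right, is a 1,3-dipolar cycloaddition of a diazo compound to an alkyne. Partner A is `C[CH:4]=[N+:6]=[N-:9]`, which bears C4, N6 and N9, and partner B is `C[C:8]#[C:3]C(C)(C)C`, which bears C3 and C8.

The drawing can be read before anything is reasoned about it. On the left, partner A is an open chain of C4, N6 and N9, with a hydrogen and a methyl group on C4. Partner B carries the tert-butyl group on C3 and a methyl group on C8, and these two carbons share the triple bond. No ring stands on the left of the drawing. On the right, C3, C8, C4, N6 and N9 make a ring of five atoms. Two bonds form to close it, C4-C8 and N9-C3. Each partner brings two ends to the ring: C4 and N9 from partner A, C8 and C3 from partner B. N6 stands between C4 and N9 and forms no new bond of its own. C4-N6 drops to a single bond in the ring as drawn, and C8-C3 drops from a triple to a double bond. The formal charges on N6 and N9 appear on neither atom in the product.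

The forecaster reasoned that partner A would act through its high-lying occupied orbital on the empty orbital of partner B. It assumed that this interaction would be modest for want of an electron-withdrawing group on the alkyne. It expected the tert-butyl group beside the forming bond N9-C3 to add a further cost. The forecaster inferred a figure for the barrier from these two costs. The forecaster pictured C4 as the nucleophilic end of partner A and C8 as the more accessible end of the alkyne. It expected C4-C8 to be the more advanced of the two bonds at the saddle point. It reasoned that N9-C3 would be the longer one, with the tert-butyl group next to it and with nitrogen as the weaker nucleophile. The forecaster judged that a barrier of that height would keep the saddle point from an early position. The forecaster concluded that the transition state would be central.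

With these expectations laid out, the questions can go to the calculation in turn: the shape of the path, the height of the barrier, the lengths at the saddle point, and how far the bonds have come there. The path has a single stage. For the energies, here the level is ωB97M-V/def2-TZVP//B3LYP-D3(BJ)/def2-SVP in the gas phase, energies are told in electronic energy and a barrier is measured from the complex of the two partners, save where something else is named. The path spans a reaction energy of -52.7 kcal/mol in electronic energy between the minima at the two ends of the path at ωB97M-V/def2-TZVP//B3LYP-D3(BJ)/def2-SVP in the gas phase.

Two kinds of check lead up to the main figure for the barrier. The barrier, counted from the complex of the two partners, moves by 0.6 kcal/mol on the way from the gas phase into the SMD (solvation model based on density) continuum model of acetonitrile, at B3LYP-D3(BJ)/def2-SVP, in electronic energy: the two values count as about the same. The barrier, counted from the complex of the two partners, moves by 0.3 kcal/mol on the way from the gas phase into the SMD (solvation model based on density) continuum model of toluene, at B3LYP-D3(BJ)/def2-SVP, in electronic energy: the two values count as about the same. One set of structures, the saddle point and the minima on both sides as optimised at B3LYP-D3(BJ)/def2-SVP, gives a barrier in electronic energy above the complex of the two partners in the gas phase of 19.4 kcal/mol at B3LYP-D3(BJ)/def2-SVP, 18.2 kcal/mol at B3LYP-D3(BJ)/6-31G(d), 20.7 kcal/mol at M06-2X/6-31G(d), 22.8 kcal/mol at M06-2X/def2-TZVP and 21.1 kcal/mol at ωB97M-V/def2-TZVP. The blind forecast of 21.0 kcal/mol for the barrier in electronic energy above the complex of the two partners at ωB97M-V/def2-TZVP//B3LYP-D3(BJ)/def2-SVP in the gas phase was 0.1 kcal/mol too low, which counts as a hit.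

Geometry is the next question, and the finished ring gives the scale for it, with C4-C8 measuring 1.50 Å at the product end of the path and N9-C3 measuring 1.44 Å. The optimised saddle point has C4-C8 measuring 2.29 Å at the transition state. The forecast of 2.22 Å for C4-C8 was 0.07 Å too short, which counts as a hit. The other forming bond appears with N9-C3 measuring 2.36 Å. The forecast of 2.55 Å for N9-C3 was 0.19 Å too long.

How far have the bonds come at that point? By bond order is meant the Wiberg bond order in the IAO basis, by charge the IAO charge, at B3LYP-D3(BJ)/def2-SVP. The bond order of C4-C8 at the transition state, 0.28, and that of N9-C3, 0.24, are about the same. Within the two partners, the saddle point has a C4-N6 bond order of 1.31 at the transition state, a C8-C3 bond order of 2.52 and an N6-N9 bond order of 2.27. Between the partners, partner A has given up 0.08 e of charge at the transition state, and partner B has taken up 0.08 e of charge at the transition state. Counted against the whole path, C4-C8 has made 28% of its change in bond order at the transition state, and N9-C3 has made 22% of its change in bond order. The two forming bonds have made 25% of their change in bond order on average. The blind forecast that the transition state would be central does not hold: the saddle point is early.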